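`C#[C:3][C:1](=C)C[CH:7]=[C:4](N)[NH2:5]`

Two bonds have to be made, C3-H5 and C1-C7, and two have to be broken, N5-H5 and C1-C3. The starting molecule is `C#[C:3][C:1](=C)C[CH:7]=[C:4](N)[NH2:5]`. C1 carries the ethynyl group through C3, and a methylene group links C1 to C7. C7 is double-bonded to C4, which bears two amino groups; one of them is N5 with the hydrogen H5.

What comes out of these changes? Once C1-C7 forms, C1, C7 and the methylene carbon between them make a three-membered ring, giving `[H]/[N:5]=[C:4](\N)[CH:7]1C[C:1]1=C`. In the drawn product C4-N5 rises to a double bond and C4-C7 drops to a single bond. C3 leaves with H5 as `C#[CH:3]`.

How are the reacting atoms arranged at the saddle point? H5, N5, C4, C7, C1 and C3 form a ring of six atoms there. The saddle point and the minima on both sides of it were optimised at B3LYP-D3(BJ)/def2-SVP in the gas phase; every other level is a single point on those structures.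

How high is the barrier, and what does each level make of it? A convention is needed before any number: energies are given in electronic energy at B3LYP-D3(BJ)/def2-SVP in the gas phase, unless something else is named, and a barrier is counted from the minimum at the reactant end of the path.

For the geometry's own level the calculation finds a barrier in electronic energy above the minimum at the reactant end of the path at B3LYP-D3(BJ)/def2-SVP in the gas phase that comes to 83.8 kcal/mol.

What remains when the dispersion term is left out? The single points yield a barrier in electronic energy above the minimum at the reactant end of the path at B3LYP/def2-SVP//B3LYP-D3(BJ)/def2-SVP in the gas phase that comes to 83.8 kcal/mol. The third level returns a barrier in electronic energy above the minimum at the reactant end of the path at ωB97M-V/def2-TZVP//B3LYP-D3(BJ)/def2-SVP in the gas phase that comes to 88.8 kcal/mol.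

Where does the product side lie? The geometry's own level has a reaction energy of 32.8 kcal/mol in electronic energy between the minima at the two ends of the path at B3LYP-D3(BJ)/def2-SVP in the gas phase. Next comes a reaction energy of 30.9 kcal/mol in electronic energy between the minima at the two ends of the path at B3LYP/def2-SVP//B3LYP-D3(BJ)/def2-SVP in the gas phase. The remaining level has a reaction energy of 31.5 kcal/mol in electronic energy between the minima at the two ends of the path at ωB97M-V/def2-TZVP//B3LYP-D3(BJ)/def2-SVP in the gas phase.

How large are the shifts of the barrier? As for dispersion, at B3LYP-D3(BJ)/def2-SVP, in electronic energy, the D3(BJ) dispersion term moves the barrier, counted from the minimum at the reactant end of the path, by 0.0 kcal/mol, which counts as about the same. Set against B3LYP-D3(BJ)/def2-SVP, ωB97M-V/def2-TZVP//B3LYP-D3(BJ)/def2-SVP raises the barrier, counted from the minimum at the reactant end of the path, by 5.0 kcal/mol, both in electronic energy in the gas phase.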